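Start with what the two drawn molecules carry. The diene `CO/[CH:3]=[CH:7]/[CH:1]=[CH2:2]` has a methoxy group on C3, one end of the four-carbon chain C3, C7, C1, C2; the other end, C2, is a plain methylene. The alkene `NC(=O)[CH:5]=[CH2:9]` has a primary amide group on C5, and C9 is its free methylene end. The product `CO[C@@H:3]1[CH:7]=[CH:1][CH2:2][CH2:9][C@@H:5]1C(N)=O` is a cyclohexene in which the methoxy carbon and the amide carbon are neighbours.

Reading the product against the starting materials gives the bond changes. C2-C9 forms, joining the two methylene ends, and C3-C5 forms, joining the two substituted carbons. C1-C7 rises to a double bond. C2-C1, C7-C3 and C9-C5 each drop to a single bond. At the saddle point the reacting atoms form a ring of six atoms, with the diene s-cis and the approach endo. The saddle point and the minima on both sides were optimised at B3LYP-D3(BJ)/def2-SVP; each of the other levels is a single point on those structures.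

What is open for somebody who wants to quote a barrier for this step? How high is it at the geometry's own level? What does each of the other levels give for it, and for the reaction energy? How far does each of them stand from the starting value?

A word on bookkeeping comes before any energy: unless something else is named, an energy here is an electronic energy at B3LYP-D3(BJ)/def2-SVP in the gas phase, and a barrier is counted from the separated molecules. For this cycloaddition the calculation finds a 9.3 kcal/mol barrier in electronic energy above the separated molecules at B3LYP-D3(BJ)/def2-SVP in the gas phase.

Now the other levels, one by one. The Minnesota level returns a 15.2 kcal/mol barrier in electronic energy above the separated molecules at M06-2X/def2-TZVP//B3LYP-D3(BJ)/def2-SVP in the gas phase. Next stands a 10.9 kcal/mol barrier in electronic energy above the separated molecules at PBE0-D3(BJ)/def2-TZVP//B3LYP-D3(BJ)/def2-SVP in the gas phase. Then comes a 16.6 kcal/mol barrier in electronic energy above the separated molecules at ωB97M-V/def2-TZVP//B3LYP-D3(BJ)/def2-SVP in the gas phase. The remaining single point yields a 17.1 kcal/mol barrier in electronic energy above the separated molecules at ωB97X-D/def2-TZVP//B3LYP-D3(BJ)/def2-SVP in the gas phase.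

The reaction energies get the same tour. The optimised structures have a reaction energy in electronic energy between the separate, relaxed molecules of the two sides at B3LYP-D3(BJ)/def2-SVP in the gas phase that comes to -43.5 kcal/mol. The single points supply a reaction energy in electronic energy between the separate, relaxed molecules of the two sides at M06-2X/def2-TZVP//B3LYP-D3(BJ)/def2-SVP in the gas phase that comes to -41.4 kcal/mol. There is also a reaction energy in electronic energy between the separate, relaxed molecules of the two sides at PBE0-D3(BJ)/def2-TZVP//B3LYP-D3(BJ)/def2-SVP in the gas phase that comes to -45.5 kcal/mol. Ring formation is further described by a reaction energy in electronic energy between the separate, relaxed molecules of the two sides at ωB97M-V/def2-TZVP//B3LYP-D3(BJ)/def2-SVP in the gas phase that comes to -43.9 kcal/mol. The set closes with a reaction energy in electronic energy between the separate, relaxed molecules of the two sides at ωB97X-D/def2-TZVP//B3LYP-D3(BJ)/def2-SVP in the gas phase that comes to -42.2 kcal/mol.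

That leaves the shifts against the geometry's own level, in the same order. In electronic energy in the gas phase, the change from B3LYP-D3(BJ)/def2-SVP to M06-2X/def2-TZVP//B3LYP-D3(BJ)/def2-SVP raises the barrier, counted from the separated molecules, by 6.0 kcal/mol. In electronic energy in the gas phase, the change from B3LYP-D3(BJ)/def2-SVP to PBE0-D3(BJ)/def2-TZVP//B3LYP-D3(BJ)/def2-SVP raises the barrier, counted from the separated molecules, by 1.6 kcal/mol. In electronic energy in the gas phase, the change from B3LYP-D3(BJ)/def2-SVP to ωB97M-V/def2-TZVP//B3LYP-D3(BJ)/def2-SVP raises the barrier, counted from the separated molecules, by 7.3 kcal/mol. In electronic energy in the gas phase, the change from B3LYP-D3(BJ)/def2-SVP to ωB97X-D/def2-TZVP//B3LYP-D3(BJ)/def2-SVP raises the barrier, counted from the separated molecules, by 7.9 kcal/mol.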